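Look first at the rings and how they are joined in `O(c1c[cH:3][c:4](-[c:7]2[c:6](c3c(o[c:2]2=O)ccc(C)c3)[OH:8])[c:5](OC)c1)C`, case A: a benzene ring bearing a methyl group is fused to a six-membered lactone ring, and that lactone ring holds, through the single bond C7-C4, a separate benzene ring with two methoxy groups. Now turn to `[cH:17]1cc(OC)c[c:13]([c:15]1-[c:9]1[c:11]([OH:16])c(c2ccc(c(c2[o:14]1)CN1CCCC1)O)=O)[O:10]C`, case B: a benzene ring bearing a hydroxy group and a methylene link to a saturated five-membered nitrogen ring is fused to a six-membered oxygen ring with a ketone, and that oxygen ring holds, through the single bond C9-C15, a separate benzene ring with two methoxy groups. Where do the numbers in this lecture come from? OrbMol v2 (a neural network potential) produced both energies and geometries. And what moves in each drawing? In each the step is a biaryl-type turn through the plane.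

You can see what is alike at once: each axis runs from a carbon of a fused pair to a carbon of a dimethoxy ring, and on that ring one methoxy group flanks the axis while the other sits opposite it. The fused side is where the drawings part, for C7 lies between two ring carbons, whereas C9 lies between a ring carbon and the ring oxygen. What, then, stands on each flank? Of the four atoms beside the axis of case A, C6 bears a hydroxy group, C2 bears a carbonyl oxygen, C5 bears a methoxy group and C3 bears a hydrogen. Around C9-C15 of case B, C13 bears a methoxy group, C17 bears a hydrogen, C11 bears a hydroxy group and O14 is bare. Farther out, you find a methyl group on the fused benzene ring of one drawing, and a hydroxy group with a nitrogen ring on the other. These molecules differ in more than the groups beside the axis.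

Follow the first molecule through the turn. Which atoms end up face to face? At the top C6 of case A faces C3 and C2 faces C5. How far do the rings swing? At the outset the angle between the two ring planes of case A is about 65°, at the top 13°, at the finish about 65°. What comes within reach up there? At the top, where C6 of case A meets C3, O8···H3 is down to 2.06 Å.

Now walk the second molecule along the same kind of path. Which atoms meet this time? At the top C11 of case B faces C17 and O14 faces C13. How far does this axis turn? The twist about C9-C15 of case B reads 2° at the top, against about 50° at the outset and about 45° at the finish. What meets on each flank? Where C11 of case B passes C17, O16···H17 closes to 2.01 Å at the top, and where O14 of case B passes C13, O14···O10 closes to 2.53 Å at the top. What happens to the axis bond itself? At the top C9-C15 of case B comes to 1.48 Å; it is 1.47 Å at the outset and 1.47 Å at the finish.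

What does each passage cost you? Barriers count from the first minimum, as gas-phase electronic energy. The turn climbs to a saddle point 19.9 kcal/mol above the start for case A and crosses a 3.8 kcal/mol barrier for case B. A single starting conformer stands behind each barrier. Where does each journey finish? The end of case A lies at 0.0 kcal/mol against the start, which counts as level. End minus start of case B is 0.3 kcal/mol, too little to call one the lower.

What stands behind these energies? The potential was trained to match ωB97M-V in def2-TZVPD. Each turn carries the rings back to a drawing identical to the start, with every bond kept. Each molecule has one located saddle point here, and others may exist. What, in the end, separates the two climbs? Case B passes over a barrier 16.1 kcal/mol lower than that of case A.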